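Here is the reaction as drawn, and I want you to start by reading off which groups sit at the reacting atoms: `C/[N+:3]([CH2-:2])=[CH:9]\C#N.CO/[CH:7]=[CH:1]/C>>CO[C@@H:7]1[C@H:9](C#N)[N:3](C)[CH2:2][C@H:1]1C`.

The step drawn here, read from left to right, is a 1,3-dipolar cycloaddition of an azomethine ylide to an alkene.

What do you have on the left? One molecule is the azomethine ylide `[CH2-:2]/[N+:3](C)=[CH:9]/C#N`. Its nitrogen, N3, carries a methyl group and a formal positive charge. C2 is a methylene end with a formal negative charge. C9, double-bonded to N3, carries one hydrogen and a cyano group. And the partner? That is the alkene `C/[CH:1]=[CH:7]/OC`, with a methoxy group on C7 and a methyl group on C1, and one hydrogen on each of these two carbons.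

What stands on the right? You find one molecule, `CO[C@H:7]1[C@H:1](C)[CH2:2][N:3](C)[C@H:9]1C#N`, built on a saturated five-membered ring with one nitrogen in it. Which bonds are new? C9-C7 forms and C2-C1 forms, and both are carbon-carbon bonds. C7-C1 drops to a single bond. The nitrogen's double bond to its cyano-bearing neighbour is drawn as a single bond on this side, and you will find neither formal charge here. The product is drawn with defined stereocentres at C7, C9 and C1.

Both levels are run on one set of geometries, from B3LYP-D3(BJ)/def2-SVP; each reaction energy is taken between the separate, relaxed molecules of the two sides; the energies are electronic, in the gas phase. From B3LYP/def2-SVP to B3LYP-D3(BJ)/def2-SVP this step's reaction energy goes from -46.1 kcal/mol to -53.9 kcal/mol, a shift of -7.8 kcal/mol. Over 449 counted steps of this class, the shift has a median of -8.0 kcal/mol, eight of ten from -9.3 kcal/mol to -6.5 kcal/mol; this step is among those counted and lies inside that span. For a further step of this class, the estimate of the reaction energy at B3LYP-D3(BJ)/def2-SVP is the value at B3LYP/def2-SVP less 8.0 kcal/mol; the margin is 1.5 kcal/mol (how far the span above reaches from its median); the margin tells how well the one level can stand in for the other in this class, not how accurate either is. This step by the rule: -46.1 kcal/mol less 8.0 kcal/mol comes to -54.1 kcal/mol; at B3LYP-D3(BJ)/def2-SVP the calculation gives -53.9 kcal/mol; the difference, 0.2 kcal/mol, is inside the margin. This step's reaction energy is better taken from ωB97M-V/def2-TZVP, which on the same geometries gives -61.9 kcal/mol.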